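The case under discussion is the single step `Fc1ccc([C@H:5]([CH:6]=[CH2:7])[O:8][C:9](C(Cl)(Cl)Cl)=[NH:2])cc1>>Fc1ccc(/[CH:5]=[CH:6]/[CH2:7][NH:2][C:9](C(Cl)(Cl)Cl)=[O:8])cc1`. The forecaster's first thought was that O8, C5, C6, C7, N2 and C9 would form one cyclic array. It pictured a pericyclic shift running around that array.

The drawn structures give the frame for that thought. On the left, C5 bears the fluorinated aryl ring, O8 and the vinyl unit made of C6 and C7. O8 is joined to C9, which also bears the trichloromethyl group and the doubly bonded N2. On the right, N2 is bonded to C7, O8 is doubly bonded to C9, and the double bond of the chain lies between C5 and C6. Across the arrow O8-C5 breaks and N2-C7 forms. C9-O8 rises to a double bond and N2-C9 drops to a single bond. At the other end of the array, C5-C6 rises to a double bond and C6-C7 drops to a single bond.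

The forecaster argued that the substituents would tune the height of the barrier and the length of both partial bonds. The forecaster reasoned that the aryl group would spread any positive character developing at C5. It reasoned that the trichloromethyl group would make N2 less basic and would make O8 a better leaving partner as the carbonyl formed. The forecaster concluded that the breaking of O8-C5 would run somewhat ahead of the making of N2-C7. It expected O8-C5 to be the longer of the two partial bonds at the saddle point. The forecaster reasoned that the step would release energy, since a conjugated styrene unit and a strong amide carbonyl would replace the imidate. It argued that this release would pull the saddle point toward the reactant side. The forecaster judged that the cyclic array would keep both bonds at comparable stages, and that the transition state should be central.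

The step drawn here, read from left to right, is a [3,3]-sigmatropic rearrangement of an allylic imidate to an amide (the Overman type).

The calculation locates the saddle point of this step, with a single imaginary frequency of 284i cm-1. The reacting atoms there form a ring of six atoms in a chair, lying roughly as in the chair form of cyclohexane. Of the stretching of the two forming and breaking bonds in the imaginary mode, N2-C7 makes up 54%, and of the stretching of the two forming and breaking bonds in the imaginary mode, O8-C5 makes up 46%.

The two partial bonds come next, beginning with the one that has to break. The reactant end has an O8-C5 distance of 1.44 Å at the reactant end of the path, and the optimised saddle point has an O8-C5 distance of 2.03 Å at the transition state. The forecast of 2.20 Å for O8-C5 was 0.17 Å too long. The new bond closes the path with an N2-C7 distance of 1.45 Å at the product end of the path, and the saddle point has an N2-C7 distance of 2.40 Å at the transition state. The forecast of 2.15 Å for N2-C7 was 0.25 Å too short. The guess that O8-C5 would be the longer of the two partial bonds did not hold.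

Distances alone leave open how much of each bond change has taken place, and for that question bond orders are Wiberg bond orders in the IAO basis and charges are IAO charges, at B3LYP-D3(BJ)/def2-SVP. The two central bonds stand with O8-C5 with a bond order of 0.33 at the transition state and N2-C7 with a bond order of 0.20. Around the ring the computed structure has C9-O8 with a bond order of 1.37 and N2-C9 with a bond order of 1.62. The carbon chain of the ring has C5-C6 with a bond order of 1.31 and C6-C7 with a bond order of 1.63. O8-C5 has made 63% of its change in bond order, and N2-C7 has made 20% of its change in bond order. On average the two forming and breaking bonds stand at 41% of their change in bond order, and the calculation gives a synchronicity of 0.48 at the transition state. The two bonds are further apart in their progress than the forecaster's guess of comparable stages implied. On the place of the saddle point along the path, the blind forecast that the transition state would be central holds: the saddle point is central.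

The energies of the step remain. What follows is electronic energy at ωB97M-V/def2-TZVP on geometries from B3LYP-D3(BJ)/def2-SVP in the gas phase wherever nothing else is named, with each barrier counted from the minimum at the reactant end of the path. Between the two ends the calculation places a reaction energy of -19.3 kcal/mol in electronic energy between the minima at the two ends of the path at ωB97M-V/def2-TZVP//B3LYP-D3(BJ)/def2-SVP in the gas phase. For the climb to the saddle point there is a barrier in electronic energy above the minimum at the reactant end of the path at ωB97M-V/def2-TZVP//B3LYP-D3(BJ)/def2-SVP in the gas phase that comes to 32.0 kcal/mol. The blind forecast of 27.0 kcal/mol for the barrier in electronic energy above the minimum at the reactant end of the path at ωB97M-V/def2-TZVP//B3LYP-D3(BJ)/def2-SVP in the gas phase was 5.0 kcal/mol too low.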